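The forecaster saw the drawn structures, the bonds that change, the level and the medium, and it saw no number from the calculation. The step as drawn is `C=C(c1ccoc1)/[CH:8]=[CH:1]\[CH:9]=[CH:2]/[CH3:7]>>C=C(c1ccoc1)[CH2:8]/[CH:1]=[CH:9]\[CH:2]=[CH2:7]`. As drawn, from left to right, this step is a [1,5]-sigmatropic hydrogen shift.

The drawing shows a chain of five carbons running C8, C1, C9, C2, C7. C7 is the methyl carbon at one end and holds H7. C8 stands at the other end and is joined to a carbon that carries a terminal methylene and a furan ring. In the reactant, C1-C8 and C2-C9 are drawn as double bonds, with the single bond C9-C1 between them. On the way to the product, the H7-C7 bond breaks and the H7-C8 bond forms. C7-C2 and C9-C1 rise to double bonds, while C2-C9 and C1-C8 drop to single bonds. C7 ends as a terminal methylene, and C8 ends as a saturated carbon carrying the former H7.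

The forecaster reasoned that C7 and C8 were already within reach of one another, and it thought that closing the cyclic transition state should cost little. It reasoned that the saturated C8 would cut the new diene off from the furan-bearing unit, so the step should cost some energy. The forecaster expected no help from the furan and vinyl groups at the transition state. It reasoned that the barrier should carry a small extra cost from that lost conjugation. The forecaster pictured H7 roughly midway between C7 and C8, with the two partial bonds close in length. It reasoned that the energy cost of the step should pull the saddle point slightly toward the product, and that the bond to C7 should end up a little longer than the bond to C8. The forecaster concluded that the difference would stay small and that the transition state would be central.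

Now the calculation. The optimised saddle point has a single imaginary frequency of 1513i cm-1, and of the stretching of the two forming and breaking bonds in the imaginary mode, H7-C7 makes up 50%. The C7 side has an H7-C7 distance of 1.10 Å at the reactant end of the path, and then an H7-C7 distance of 1.43 Å at the transition state. The forecast of 1.44 Å for H7-C7 turned out 0.01 Å too long, which counts as a hit. On the C8 side, the calculation has an H7-C8 distance of 1.10 Å at the product end of the path and an H7-C8 distance of 1.46 Å at the transition state. The forecast of 1.40 Å for H7-C8 turned out 0.06 Å too short, which counts as a hit. H7-C8 at the transition state, 1.46 Å, and H7-C7, 1.43 Å, are about the same.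

Next, the bonds and the atoms themselves: by bond order is meant the Wiberg bond order in the IAO basis, by charge the IAO charge, at B3LYP-D3(BJ)/def2-SVP. The migrating hydrogen is shared with a bond order of 0.46 for H7-C7 at the transition state and a bond order of 0.44 for H7-C8. Along the chain, the saddle point has a bond order of 1.42 for C7-C2 and a bond order of 1.52 for C9-C1. Beside them stand a bond order of 1.40 for C2-C9 and a bond order of 1.31 for C1-C8. The reactant carries 0.14 e on H7 at the reactant end of the path, -0.39 e on C7 and -0.15 e on C8. The saddle point carries 0.13 e on H7 at the transition state, -0.34 e on C7 and -0.21 e on C8.

How far have the bonds come? H7-C7 stands at 52% of its change in bond order, and H7-C8 stands at 47% of its change in bond order. The two forming and breaking bonds have made 50% of their change in bond order on average. The blind forecast that the transition state would be central holds: the transition state is central.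

Now the energies: energies are given in electronic energy at PBE0-D3(BJ)/def2-TZVP//B3LYP-D3(BJ)/def2-SVP in the gas phase and a barrier is counted from the reactant at its lowest located minimum, unless something else is named. The two ends of the path are separated by a reaction energy of 3.0 kcal/mol between the reactant and the product, each at its lowest located minimum, in electronic energy at PBE0-D3(BJ)/def2-TZVP//B3LYP-D3(BJ)/def2-SVP in the gas phase. The climb comes out as a 37.3 kcal/mol barrier above the reactant at its lowest located minimum, in electronic energy at PBE0-D3(BJ)/def2-TZVP//B3LYP-D3(BJ)/def2-SVP in the gas phase. The blind forecast of 37.0 kcal/mol for the barrier in electronic energy above the reactant at its lowest located minimum at PBE0-D3(BJ)/def2-TZVP//B3LYP-D3(BJ)/def2-SVP in the gas phase turned out 0.3 kcal/mol too low, which counts as a hit.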